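`CC(=O)[C:8]1=[CH:9][S:1][C:6](C)(C)[CH:3]=[CH:5]1`

Two methyl groups sit on C6, the saturated ring carbon, which is bonded to S1 and to C3. An acetyl group sits on C8, and C8 is bonded to C9 and C5 in the ring. C9, C5 and C3 each carry one hydrogen. The step as drawn: `CC(=O)[C:8]1=[CH:9][S:1][C:6](C)(C)[CH:3]=[CH:5]1>>CC(=O)/[C:8]([CH:9]=[S:1])=[CH:5]/[CH:3]=[C:6](C)C`. The step drawn here, read from left to right, is a six-electron ring opening of a 2H-thiopyran, in which the bond from sulfur to the saturated ring carbon breaks, to an open-chain thiocarbonyl compound with a cis middle double bond. The reactant ring has six atoms, in the order S1, C9, C8, C5, C3, C6, with its two double bonds at C8-C9 and C3-C5. S1-C6 breaks, and the ring opens. S1-C9 rises to a double bond, leaving S1 as a terminal thiocarbonyl sulfur bonded to C9 alone. C8-C9 drops to a single bond, and so does C3-C5. C5-C8 rises to a double bond, which puts the acetyl group and the thiocarbonyl carbon C9 on one alkene carbon, C8. C6-C3 rises to a double bond, and C6 is now an alkene end bearing its two methyl groups.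

Both barriers are electronic energies in the gas phase, counted from the reactant at its lowest located minimum, on geometries from B3LYP-D3(BJ)/def2-SVP. This step's barrier reads 23.6 kcal/mol at B3LYP/def2-SVP and 23.8 kcal/mol at B3LYP-D3(BJ)/def2-SVP, a move by +0.2 kcal/mol. Its class, 290 steps computed alike, has a median of +0.1 kcal/mol for that change, with eight of ten from -0.1 kcal/mol to +0.5 kcal/mol: this step lies inside that span. In the median the class hardly moves, by +0.1 kcal/mol: what matters is the allowance; for a next step computed alike expect the barrier at B3LYP-D3(BJ)/def2-SVP within 0.4 kcal/mol of its barrier at B3LYP/def2-SVP plus the class's median: for eight of ten or more of the counted steps the allowance was enough. This step's own barriers, 23.6 kcal/mol at B3LYP/def2-SVP and 23.8 kcal/mol at B3LYP-D3(BJ)/def2-SVP, differ by 0.2 kcal/mol; the sum comes to 23.7 kcal/mol with the median, 0.1 kcal/mol away: within the allowance. This step is itself among the 290 steps counted. This step's barrier is better taken from ωB97M-V/def2-TZVP, which on the same geometries gives 31.5 kcal/mol.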